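`C[c:1]1[n:8][n:6](-c2cccc(Cl)c2)[c:3](=O)[o:2]1`

A methyl group sits on C1 of the starting material, and a chlorophenyl ring sits on N6, attached through the ring carbon meta to the chlorine. C3, the other neighbour of N6, carries a carbonyl oxygen outside the ring. O2 bridges C3 and C1, and N8, which bears no group at all, links C1 to N6. The whole molecule is `C[c:1]1[n:8][n:6](-c2cccc(Cl)c2)[c:3](=O)[o:2]1`. Its heterocycle is a five-atom ring: two carbons, two nitrogens and one oxygen, and the two nitrogens are neighbours.

The reaction as drawn opens this ring by breaking two bonds, C1-O2 and N6-C3. The ring falls into two pieces, and every atom of the starting material ends up in one of them. One piece holds C3, O2 and the carbonyl oxygen. Here C3-O2 rises to a double bond, and the fragment leaves as carbon dioxide, `O=[C:3]=[O:2]`. The other piece keeps C1, N8 and N6 as an open chain, `C[C:1]#[N+:8][N-:6]c1cccc(Cl)c1`. In this chain C1-N8 is drawn as a triple bond, N8 carries a formal plus charge and N6 a formal minus charge.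

The groups stay where they were. The methyl group remains on C1, now one end of the chain. The chlorophenyl ring remains on N6, the other end, with its chlorine still meta to the point of attachment. N8 stands in the middle, still bare. No hydrogen moves, and neither group goes off with the carbon dioxide.

33 reactions that we have computed ourselves make up a card of this reaction's class: each, as drawn, a loss of carbon dioxide from a 1,3,4-oxadiazol-2(3H)-one to a nitrile imine, each with a path that joins its two ends; all of them start from a 1,3,4-oxadiazol-2(3H)-one with a methyl, phenyl or pentafluorophenyl group at position 5 and a carbon-bound group on the nitrogen at position 3; this reaction, of which the same holds, is not among them. A barrier counts from the minimum at the reactant end of the path; all energies are electronic, at ωB97M-V/def2-TZVP//B3LYP-D3(BJ)/def2-SVP in the gas phase. From 57.3 kcal/mol to 60.1 kcal/mol run the middle eight tenths of the card's barriers; their median, 59.2 kcal/mol, is what the card estimates for this reaction. How far such an estimate carries, the members show: left out in turn and given the median of the others, they are missed by 0.9 kcal/mol on the mean; for 88% of them the estimate lies within two kcal/mol. This reaction's barrier from the calculation itself is 59.4 kcal/mol. That lies inside the span of the card's middle eight tenths. The estimate came out 0.2 kcal/mol too low, a miss smaller than the card's mean error of 0.9 kcal/mol. At the saddle point, C1-O2: between 2.27 Å and 2.46 Å in eight of ten of the card's reactions, 2.30 Å in their median, which is the estimate, 2.28 Å in the calculation, 0.02 Å apart; N6-C3: between 1.66 Å and 1.78 Å in eight of ten of the card's reactions, 1.76 Å in their median, which is the estimate, 1.77 Å in the calculation, 0.01 Å apart. Judged by how far the bond changes have come, the transition state is late.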